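`CC(=O)Oc1ccc[c:2]([O:8][C:3](C)=[S:7])c1`

You have C2-S7 to make and C2-O8 to break, and the reaction as drawn puts both in front of you: `CC(=O)Oc1ccc[c:2]([O:8][C:3](C)=[S:7])c1>>CC(=O)Oc1ccc[c:2]([S:7][C:3](C)=[O:8])c1`. The step drawn here, read from left to right, is a 1,3 shift of an aryl group from oxygen to sulfur in O-aryl thiono compounds. What is the reactant? Start at the benzene ring, which carries two oxygen substituents, with one ring carbon between them. One of these is an acetyloxy group, and the other is the reacting unit. Both ring neighbours of C2 carry hydrogen. C2 bears O8, and O8 is joined to C3. What does C3 carry? It has a methyl group, a single bond to O8 and a double bond to S7. S7 is bonded to C3 alone, and it is the atom that has to end up on C2. And the product? It is a thioester: C2 bears S7, and S7 links the ring to C3. O8 is bonded to C3 alone. O8-C3 rises to a double bond, and C3-S7 drops to a single bond. Both barriers are electronic energies in the gas phase, counted from the reactant at its lowest located minimum, on geometries from B3LYP-D3(BJ)/def2-SVP. This step's barrier reads 46.4 kcal/mol at M06-2X/def2-TZVP and 43.7 kcal/mol at ωB97M-V/def2-TZVP, a move by -2.7 kcal/mol. Computed alike, 253 steps of its class show a median move of -2.6 kcal/mol; eight of ten of those steps lie between -2.8 kcal/mol and -2.4 kcal/mol: this step lies inside that span. Take what M06-2X/def2-TZVP gives for the barrier of a next step computed alike, add the class's median, and the result estimates the ωB97M-V/def2-TZVP barrier within an allowance of 0.2 kcal/mol: for eight of ten or more of the counted steps the allowance was enough. Left as they are, this step's two barriers are 2.7 kcal/mol apart; with the median added the sum reads 43.8 kcal/mol and misses by 0.1 kcal/mol: within the allowance. This step is one of the 253 steps counted.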